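This case concerns an acetate of a secondary alcohol, drawn for the Z-alkene path as `C[CH2:5][C@@H:1](C(F)(F)F)[O:3][C:6](C)=[O:4]` and for the E-alkene path as `C[CH2:5][C@H:1](C(F)(F)F)[O:3][C:6](C)=[O:4]`. These two drawings are mirror images, and either enantiomer can take either path. C1 carries the trifluoromethyl group, a hydrogen and the acetate oxygen O3, and it is joined to C5. C5 carries a methyl group and two hydrogens, of which H5 is the one that moves. O3 is joined to the carbonyl carbon C6, which also bears the carbonyl oxygen O4 and the methyl group of the acetate. Two reactions are written from these groups, with the same labels: `C[CH2:5][C@@H:1](C(F)(F)F)[O:3][C:6](C)=[O:4]>>C/[CH:5]=[CH:1]\C(F)(F)F.C[C:6](=[O:3])[OH:4]` for the Z-alkene path and `C[CH2:5][C@H:1](C(F)(F)F)[O:3][C:6](C)=[O:4]>>C/[CH:5]=[CH:1]/C(F)(F)F.C[C:6](=[O:3])[OH:4]` for the E-alkene path.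

Both paths make and break the same bonds. H5-O4 forms, while H5-C5 and C1-O3 break. C5-C1 gains double-bond character, O3-C6 gains double-bond character, and C6-O4 drops to a single bond. The reacting atoms O4, H5, C5, C1, O3 and C6 form a ring of six atoms at the transition state, and the products are acetic acid and an alkene. The fork lies in the name of that alkene. In `C/[CH:5]=[CH:1]\C(F)(F)F`, the Z-alkene, the methyl group on C5 and the trifluoromethyl group on C1 stand on the same side of the double bond; in `C/[CH:5]=[CH:1]/C(F)(F)F`, the E-alkene, they stand on opposite sides. The two paths share every bond label and part only in the arrangement of groups across C5-C1.

The forecaster reasoned that the partial double bond between C1 and C5 would already force the substituents toward the product geometry. On the Z-alkene path it expected the methyl and trifluoromethyl groups to come close together in a cis-like arrangement. Fluorines near the methyl hydrogens should add repulsion at that transition state. On the E-alkene path these two groups should point away from each other. The forecaster thought that the transition state would inherit part of the product preference. The forecaster judged that the penalty on the Z-alkene path would be limited because the bond would be only partly formed and the ring somewhat flexible. The forecaster expected that the E-alkene path would have the lower barrier and thought that the gap would be clear but not enormous.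

Unless something else is named, an energy here is an electronic energy at ωB97M-V/def2-TZVP on geometries from B3LYP-D3(BJ)/def2-SVP in the gas phase, and a barrier is counted from the reactant at its lowest located minimum. On the question of the two barriers, the blind forecast that the E-alkene path would have the lower barrier holds: the barrier in electronic energy above the reactant at its lowest located minimum at ωB97M-V/def2-TZVP//B3LYP-D3(BJ)/def2-SVP in the gas phase on the Z-alkene path, 57.0 kcal/mol, is higher than that on the E-alkene path, 55.8 kcal/mol. The E-alkene path is favoured over the Z-alkene path, of the paths computed, and the barrier in electronic energy above the reactant at its lowest located minimum at ωB97M-V/def2-TZVP//B3LYP-D3(BJ)/def2-SVP in the gas phase of the Z-alkene path lies 1.2 kcal/mol above that of the E-alkene path. Turning to the size of that gap, the blind forecast of 1.8 kcal/mol for the gap by which the E-alkene path would lie below the other, both barriers taken in electronic energy above the reactant at its lowest located minimum at ωB97M-V/def2-TZVP//B3LYP-D3(BJ)/def2-SVP in the gas phase, came out 0.6 kcal/mol too large, which counts as a hit.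

How far have the bonds come at the two transition states? For this question, by bond order is meant the Wiberg bond order in the IAO basis, at B3LYP-D3(BJ)/def2-SVP. The transition state is central in both paths. Set side by side, the two paths are about the same in the mean share of their change in bond order that the three forming and breaking bonds have made, the share of its change in bond order that H5-O4 has made, the share of its change in bond order that H5-C5 has made, the share of its change in bond order that C1-O3 has made and the synchronicity, all at the transition state. Inside each path the question narrows to the two bonds that break. Path by path, at the E-alkene transition state, C1-O3 and H5-C5 are about equally far along, and at the Z-alkene transition state, C1-O3 and H5-C5 are about equally far along.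

The end of each path is the separated pair of alkene and acetic acid, and each path has its own alkene. The reaction energy in electronic energy between the separate, relaxed molecules of the two sides at ωB97M-V/def2-TZVP//B3LYP-D3(BJ)/def2-SVP in the gas phase on the E-alkene path, 16.4 kcal/mol, is lower than that on the Z-alkene path, 18.5 kcal/mol. For the two transition states themselves, the barrier in electronic energy above the reactant at its lowest located minimum at B3LYP-D3(BJ)/def2-SVP in the gas phase on the E-alkene path, 51.4 kcal/mol, and that on the Z-alkene path, 51.8 kcal/mol, are about the same.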